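`CC(=O)[N-:8][N+:4](C)=[CH2:2].FC(F)(F)[C:3]#[CH:6]`

An acetyl group sits on N8 of `CC(=O)[N-:8][N+:4](C)=[CH2:2]`, where the formal negative charge is drawn, and a methyl group sits on the neighbouring N4, which carries the formal positive charge. N4 is double-bonded to C2, a methylene end with no substituent. The reacting atoms of this molecule are the two ends of the chain, N8 and C2, with N4 between them. The other molecule, `FC(F)(F)[C:3]#[CH:6]`, is an alkyne whose two carbons are joined by a triple bond, with a trifluoromethyl group on C3 and a hydrogen atom on C6. The two molecules join at both ends of the chain: C2-C6 forms between the methylene end and the hydrogen-bearing alkyne carbon, and N8-C3 forms between the acetylated nitrogen and the carbon that holds the trifluoromethyl group. In the same step, C2-N4 drops to a single bond and C6-C3 drops to a double bond. The product, `CC(=O)[N:8]1[N:4](C)[CH2:2][CH:6]=[C:3]1C(F)(F)F`, holds a new five-membered ring, and its two nitrogen atoms carry no formal charge.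

We have computed 42 reactions of this reaction's class ourselves and counted them into a card (a summary in numbers, counted over reactions of one class); as drawn, each of them is a 1,3-dipolar cycloaddition of an azomethine imine to an alkyne; these reactions all pair an azomethine imine with a terminal alkyne; where a reaction has more than one path, the card counts the one that bonds the substituted carbon of the alkyne to the nitrogen end of the dipole. Measured from the separated molecules, every barrier here is an electronic energy at ωB97M-V/def2-TZVP//B3LYP-D3(BJ)/def2-SVP in the gas phase. With 9.9 kcal/mol as their median, eight of ten of the card's barriers fall between 4.4 kcal/mol and 13.3 kcal/mol. On its own members, one left out at a time, the card's estimate errs by 2.7 kcal/mol on the mean and stays within two kcal/mol for 43% of them. Without this reaction in the count the card's median, its estimate, is 9.9 kcal/mol. For this reaction the calculation gives a barrier of 10.0 kcal/mol. This barrier lies inside the span in which eight of ten of the card's barriers lie. At 0.1 kcal/mol too low, the estimate's miss is smaller than the card's mean error of 2.7 kcal/mol. At the saddle point, C2-C6: between 2.05 Å and 2.28 Å in eight of ten of the card's reactions, 2.15 Å by the card's estimate, 2.25 Å in the calculation; N8-C3: between 2.39 Å and 2.62 Å in eight of ten of the card's reactions, 2.50 Å by the card's estimate, 2.37 Å in the calculation.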